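`CC[N+:4](=[CH2:3])[O-:1].c1ccc(C[C:6]#[CH:8])nc1`

Bonds to make: C3-C6 and O1-C8, both new, in `CC[N+:4](=[CH2:3])[O-:1].c1ccc(C[C:6]#[CH:8])nc1>>CC[N:4]1[CH2:3][C:6](Cc2ccccn2)=[CH:8][O:1]1`. Nothing has to break outright as drawn. Reading the labels off the left side: C3 is the methylene end of the carbon-nitrogen double bond, N4 carries the ethyl group and a formal plus charge, and O1 is bonded to N4 and carries the formal minus charge. On the other molecule, C8 is the terminal alkyne carbon with its hydrogen, and C6 is the inner alkyne carbon, which bears the methylene group leading to the pyridine ring.

C3-N4 drops to a single bond and C6-C8 drops to a double bond. The product has a ring of five atoms, O1, N4, C3, C6 and C8, and the formal charges are gone. The step drawn here, read from left to right, is a 1,3-dipolar cycloaddition of a nitrone to an alkyne.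

At the saddle point the reacting atoms form a ring of five atoms. That saddle point and the minima on both sides were optimised at B3LYP-D3(BJ)/def2-SVP, and each other level here is a single point on those geometries. So three things are open. How high is the barrier at the optimisation's own level? What does each of the other levels give? And how far from the first number does each of them lie?

What follows is electronic energy at B3LYP-D3(BJ)/def2-SVP in the gas phase, with each barrier counted from the separated molecules, wherever nothing else is named. In the calculation the two molecules face a barrier of 7.5 kcal/mol above the separated molecules, in electronic energy at B3LYP-D3(BJ)/def2-SVP in the gas phase. Now the single points, one functional and one basis set at a time. With the basis set left alone, the two molecules meet a barrier of 17.3 kcal/mol above the separated molecules, in electronic energy at B3LYP/def2-SVP//B3LYP-D3(BJ)/def2-SVP in the gas phase. What about a change of basis set? That single point returns a barrier of 12.9 kcal/mol above the separated molecules, in electronic energy at B3LYP-D3(BJ)/def2-TZVP//B3LYP-D3(BJ)/def2-SVP in the gas phase. And a change of functional on that basis set? This last single point comes with a barrier of 11.0 kcal/mol above the separated molecules, in electronic energy at PBE0-D3(BJ)/def2-TZVP//B3LYP-D3(BJ)/def2-SVP in the gas phase.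

Now the other end of the path: where does the product lie against the two starting molecules? The optimisation's own level has a reaction energy that comes to -50.0 kcal/mol between the separate, relaxed molecules of the two sides, in electronic energy at B3LYP-D3(BJ)/def2-SVP in the gas phase. The first single point returns a reaction energy that comes to -43.6 kcal/mol between the separate, relaxed molecules of the two sides, in electronic energy at B3LYP/def2-SVP//B3LYP-D3(BJ)/def2-SVP in the gas phase. The second comes with a reaction energy that comes to -42.3 kcal/mol between the separate, relaxed molecules of the two sides, in electronic energy at B3LYP-D3(BJ)/def2-TZVP//B3LYP-D3(BJ)/def2-SVP in the gas phase. The third yields a reaction energy that comes to -51.3 kcal/mol between the separate, relaxed molecules of the two sides, in electronic energy at PBE0-D3(BJ)/def2-TZVP//B3LYP-D3(BJ)/def2-SVP in the gas phase.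

Back to the barrier, for the last open question, taking the single points in the order used above. For the first of them, from B3LYP-D3(BJ)/def2-SVP to B3LYP/def2-SVP//B3LYP-D3(BJ)/def2-SVP the barrier, counted from the separated molecules, rises by 9.8 kcal/mol; both barriers are in electronic energy in the gas phase. For the second, from B3LYP-D3(BJ)/def2-SVP to B3LYP-D3(BJ)/def2-TZVP//B3LYP-D3(BJ)/def2-SVP the barrier, counted from the separated molecules, rises by 5.4 kcal/mol; both barriers are in electronic energy in the gas phase. For the third, from B3LYP-D3(BJ)/def2-SVP to PBE0-D3(BJ)/def2-TZVP//B3LYP-D3(BJ)/def2-SVP the barrier, counted from the separated molecules, rises by 3.5 kcal/mol; both barriers are in electronic energy in the gas phase.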